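The bonds to be made in `C/[N+:6]([CH2-:2])=[CH:3]/[C:9](C)=O.FC(F)(F)[CH:8]=[CH2:5]>>C[N:6]1[CH2:2][CH2:5][C@H:8](C(F)(F)F)[C@H:3]1[C:9](C)=O` are C3-C8 and C2-C5. None of the bonds drawn has to break outright: C8-C5 drops to a single bond in the same step. The species on the left, `[CH2-:2]/[N+:6](C)=[CH:3]\[C:9](C)=O`, is an azomethine ylide. Its three-atom unit runs from C2, a methylene end with a formal negative charge, through N6, which bears a methyl group and a formal positive charge, to C3, drawn with a double bond to N6. C3 carries one hydrogen and the acetyl group, attached through its carbonyl carbon C9. The other reactant, `[CH2:5]=[CH:8]C(F)(F)F`, is an alkene that offers two atoms: C5, a terminal methylene, and C8, which bears the trifluoromethyl group. Each end of the three-atom unit has to meet one end of the alkene. The product fixes the pairing: C3 meets C8 and C2 meets C5, so the two substituted carbons become neighbours and so do the two methylene carbons. The ring that results in `C[C:9](=O)[C@@H:3]1[C@@H:8](C(F)(F)F)[CH2:5][CH2:2][N:6]1C` has five members: N6, C2, C5, C8 and C3. N6 keeps its methyl group and now has three single bonds, and the formal charges of the left-hand side are gone. C3 and C8 each carry four different substituents in the product and are stereocentres as drawn, with the acetyl group on C3 and the trifluoromethyl group on C8. The carbonyl group of the acetyl unit is drawn the same on both sides. The transition state of this step is endo, with the acetyl carbonyl group s-cis to the reacting C3-N6 double bond. How high is the saddle point that leads from the complex of the two reactants to the ring?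

Energies are electronic, at B3LYP-D3(BJ)/def2-SVP; the barrier is counted from the complex of the two partners; each number in a solvent rests on single points at the gas-phase geometries and is set against the gas phase; 0.5 kcal/mol or less counts as about the same. The calculation gives this step a barrier of 4.5 kcal/mol in the gas phase. In the conductor-like model acetonitrile raises the barrier by 0.3 kcal/mol and toluene raises it by 0.1 kcal/mol: both count as about the same as in the gas phase. In SMD acetonitrile lowers the barrier by 0.1 kcal/mol and toluene lowers it by 0.1 kcal/mol: both count as about the same as in the gas phase. Which of the two continuum models is used, the conductor-like one or SMD, moves the barrier by no more than 0.5 kcal/mol for either solvent. The charges are IAO charges. The labelled atoms, as drawn, are C2, N6 and C3 of the three-atom unit, the carbonyl carbon C9 of the acetyl group, and C5 and C8 of the alkene; among them C3-C8 and C2-C5 form and C8-C5 drops to a single bond. The labelled atoms bear about as much charge, whatever its sign, at the transition state as at the reactant end of the path. Take 100 steps computed alike whose labelled atoms bear about as much charge, signs aside, at the transition state: acetonitrile in the conductor-like model lowers the barrier in 51 of them, leaves it about the same in 33 and raises it in 16; this step is among the 33 with about the same barrier; in SMD acetonitrile leaves this step's barrier about the same.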